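`CC(C)(c1ccccc1Cl)[S@H+:6][SiH2-:8]`

Two atoms do the reacting here, the sulfur S6 and the silicon Si8. S6 is attached to a tertiary carbon that bears two methyl groups and a benzene ring, and the ring has a chlorine on the carbon next to the point of attachment. Si8 bears two hydrogens of its own, and a further hydrogen, H6, stands on S6. The labelled reaction is `CC(C)(c1ccccc1Cl)[S@H+:6][SiH2-:8]>>CC(C)(c1ccccc1Cl)[S:6][SiH3:8]`. The step drawn here, read from left to right, is a shift of a hydrogen from sulfur to silicon in the Lewis adduct of a silylene with a single thiol molecule, the second half of the insertion into the S-H bond, computed in the gas phase.

The left-hand molecule carries two formal charges as drawn, a plus on S6 and a minus on Si8, and the molecule as a whole is neutral. S6 has three bonds there, one of them to H6, and Si8 has three bonds. The right-hand molecule is a single neutral species too. Its sulfur has two bonds and its silicon has four, and the former H6 stands on Si8. One bond forms in the drawing, Si8-H6, and one breaks, S6-H6. The hydrogen H6 is the one atom that changes its partner. The plus on S6 and the minus on Si8 are both gone on the product side.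

Geometries, harmonic frequencies and energies are all computed at B3LYP-D3(BJ)/def2-SVP in the gas phase; the two reaction energies told here are taken between the reactant and the product, each at its lowest located minimum, as the product side's energy less the reactant side's; throughout this class one molecule becomes another; 298.15 K, every species an ideal gas at 1 atm; the entropy term means minus the temperature times the entropy of the product side less that of the reactant side, so lost entropy shows as a plus. This step has an electronic reaction energy of -41.2 kcal/mol; in free energy it stands at -40.1 kcal/mol: a correction of +1.1 kcal/mol. The number of molecules stays the same, so translation and nearly all rotation carry over: the entropy term alone comes to +0.5 kcal/mol; zero-point energy and thermal enthalpy account for the other +0.6 kcal/mol of the correction. For the 17,607 computed steps of whatever class in which one molecule becomes another, the largest with 26 non-hydrogen atoms, +0.1 kcal/mol is the median correction, and from -1.6 kcal/mol to +3.1 kcal/mol lie four in five; so the rule by the count of molecules reads, for a step of no known class: its electronic reaction energy unchanged, with 3.0 kcal/mol as the margin. Narrowed to this class (141 counted steps) the median correction is +1.3 kcal/mol and four in five fall between +0.5 kcal/mol and +2.2 kcal/mol; the step told here stands inside that range. On a further step of the class the estimate of the reaction energy in free energy is its electronic reaction energy plus 1.3 kcal/mol, with a margin of 0.9 kcal/mol, and at least four in five of the counted corrections lie that near the median; such a margin covers the correction alone and says nothing of how accurate either reaction energy is; a class whose margin is over half of its median (0.9 kcal/mol on 1.3 kcal/mol) settles the correction's sign in four cases of five and leaves its size between +0.5 kcal/mol and +2.2 kcal/mol: the sign carries over, the amount does not. Worked on this step, the rule by the count of molecules keeps -41.2 kcal/mol; the calculation has -40.1 kcal/mol; the two lie 1.1 kcal/mol apart, inside the count's margin of 3.0 kcal/mol. The class's rule, worked likewise: -41.2 kcal/mol plus 1.3 kcal/mol gives -39.9 kcal/mol, and that lies 0.2 kcal/mol from the computed -40.1 kcal/mol, inside the class's margin of 0.9 kcal/mol; the nearer estimate is the class's.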